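On seeing `C[C@@H](O)CNC=O` beside `CC(=O)CNCO`, the forecaster pictured a hydride passing from one carbon to another while a proton passes from one oxygen to another. The structures as drawn say what must happen. In the labelled reaction `C[C@H:3](C[NH:9][CH:5]=[O:10])[OH:7]>>C[C:3](C[NH:9][CH2:5][OH:10])=[O:7]`, C3 carries a methyl group, the hydroxyl oxygen O7 and the hydrogen H3, and a methylene group links C3 to N9, which bears the formyl carbon C5 with its oxygen O10. The bond C3-H3 breaks and C5-H3 forms. The bond O7-H7 breaks and O10-H7 forms. C3-O7 rises to a double bond, and C5-O10 drops to a single bond. An alcohol carbon becomes a ketone carbon, and the formyl carbon ends with four single bonds.

The forecaster reasoned that the nitrogen lone pair stabilises the formyl group and that this stabilisation would be given up in the product. It reasoned that the new ketone would give back only part of that cost. The forecaster concluded that the product should lie well above the reactant, and it inferred that the saddle point would be late. In the forecaster's view, the hydride would be mostly transferred at the saddle point, and the new bond from oxygen to hydrogen would be largely made there. The forecaster therefore expected C3-H3 to be clearly stretched and O10-H7 to be already short. On the barrier, the forecaster argued that the nitrogen next to C5 should make that carbon a poor acceptor of hydride. It thought the formyl oxygen only weakly basic, so that the accompanying proton transfer would itself be costly. The forecaster assumed a tight cyclic route for the hydride with no surrounding medium to help, and it expected a demanding climb.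

In the calculation the reacting atoms C3, H3, C5, O10, H7 and O7 form a ring of six atoms at the transition state, and the path runs in one stage. The starting geometry has C3-H3 at 1.11 Å at the reactant end of the path and O7-H7 at 0.98 Å. The saddle point located by the calculation shows lengths of 1.44 Å for C5-H3 and 1.12 Å for O10-H7 and 1.39 Å for C3-H3 and 1.32 Å for O7-H7 at the transition state, and it carries a single imaginary frequency of 1482i cm-1. Within that mode, C3-H3 makes up 35% of the stretching of the four forming and breaking bonds in the imaginary mode, and C5-H3 makes up 32% of the stretching of the four forming and breaking bonds in the imaginary mode.

How far each bond has changed is a matter of bond orders; here charges are IAO charges and bond orders are Wiberg bond orders in the IAO basis, at B3LYP-D3(BJ)/def2-SVP. For the hydride pair, C3-H3 and C5-H3 are about equally far along at the transition state. For the proton pair, O7-H7 and O10-H7 are about equally far along at the transition state. Over the whole set, on average the four forming and breaking bonds stand at 55% of their change in bond order at the transition state. The hydrogen in flight between the carbons is assigned a charge of 0.03 e on H3, and the one between the oxygens a charge of 0.33 e on H7.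

The energies come next, and energies are given in electronic energy at ωB97M-V/def2-TZVP//B3LYP-D3(BJ)/def2-SVP in the gas phase, unless something else is named, and a barrier is counted from the minimum at the reactant end of the path. For the climb the calculation gives a barrier of 60.7 kcal/mol in electronic energy above the minimum at the reactant end of the path at ωB97M-V/def2-TZVP//B3LYP-D3(BJ)/def2-SVP in the gas phase. For the step as a whole it gives a reaction energy of 19.6 kcal/mol in electronic energy between the minima at the two ends of the path at ωB97M-V/def2-TZVP//B3LYP-D3(BJ)/def2-SVP in the gas phase.

The verdicts can now be taken item by item. On the height of the saddle point, the blind forecast of 46.0 kcal/mol for the barrier in electronic energy above the minimum at the reactant end of the path at ωB97M-V/def2-TZVP//B3LYP-D3(BJ)/def2-SVP in the gas phase came out 14.7 kcal/mol too low. On its place along the path, the blind forecast that the transition state would be late does not hold: the saddle point is central. On the new bond to oxygen, the blind forecast of 1.12 Å for O10-H7 at the transition state came out exactly right, which counts as a hit. On the breaking bond at the alcohol carbon, the forecast of 1.40 Å for C3-H3 came out 0.01 Å too long, which counts as a hit.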